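In the reactant `CC(C)=C/[C:6](C)=[NH+:5]\[O-:1]` the reacting atoms are three neighbours in a chain. C6 carries a methyl group and a dimethyl-substituted vinyl group, and it is drawn with a double bond to N5. N5 bears one hydrogen and a formal positive charge, and O1, bonded to N5 alone, bears the formal negative charge. In the product `CC(C)=C[C:6]1(C)[O:1][NH:5]1` both formal charges are gone and O1 is joined to C6 as well as to N5, so a three-membered ring of carbon, nitrogen and oxygen has closed. The methyl group and the alkenyl group remain on C6, and the carbon-carbon double bond of the side chain is drawn unchanged.

Read as bond changes, the step is compact. C6-O1 forms. N5-C6 drops to a single bond. No atom outside this triad changes its partners, and at the saddle point the reacting atoms form a ring of three atoms. The saddle point and the minima on both sides of it were optimised at B3LYP-D3(BJ)/def2-SVP in the gas phase; every other level discussed below is a single point on those geometries.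

Two questions are open for this case. How high is the barrier to closing the ring? And by how much does that number differ when the energy is taken at another level? On conventions, what follows is electronic energy at B3LYP-D3(BJ)/def2-SVP in the gas phase wherever nothing else is named, with each barrier counted from the minimum at the reactant end of the path.

The shifts come before the barriers themselves, starting with the level that keeps the basis set. For the ring closure, going from B3LYP-D3(BJ)/def2-SVP to B3LYP/def2-SVP//B3LYP-D3(BJ)/def2-SVP, in electronic energy in the gas phase, moves the barrier, counted from the minimum at the reactant end of the path, by 0.4 kcal/mol, which counts as about the same. Next comes a level with another functional and another basis set: going from B3LYP-D3(BJ)/def2-SVP to M06-2X/def2-TZVP//B3LYP-D3(BJ)/def2-SVP, in electronic energy in the gas phase, moves the barrier, counted from the minimum at the reactant end of the path, by 0.3 kcal/mol, which counts as about the same. For the remaining level, going from B3LYP-D3(BJ)/def2-SVP to ωB97M-V/def2-TZVP//B3LYP-D3(BJ)/def2-SVP, in electronic energy in the gas phase, lowers the barrier, counted from the minimum at the reactant end of the path, by 2.6 kcal/mol.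

The barriers behind these shifts can then be set side by side in the same order: with the saddle point and the minima on both sides kept as optimised at B3LYP-D3(BJ)/def2-SVP, the barrier in electronic energy above the minimum at the reactant end of the path in the gas phase comes to 47.5 kcal/mol at B3LYP-D3(BJ)/def2-SVP, 47.9 kcal/mol at B3LYP/def2-SVP, 47.8 kcal/mol at M06-2X/def2-TZVP and 44.9 kcal/mol at ωB97M-V/def2-TZVP.

The reaction energies are a separate matter, and what they show concerns the two minima alone. At the geometry's own level the closure of C6-O1 comes with a reaction energy of 15.3 kcal/mol in electronic energy between the minima at the two ends of the path at B3LYP-D3(BJ)/def2-SVP in the gas phase. The calculation then gives a reaction energy of 14.8 kcal/mol in electronic energy between the minima at the two ends of the path at B3LYP/def2-SVP//B3LYP-D3(BJ)/def2-SVP in the gas phase. The third entry is a reaction energy of 6.0 kcal/mol in electronic energy between the minima at the two ends of the path at M06-2X/def2-TZVP//B3LYP-D3(BJ)/def2-SVP in the gas phase. The series closes with a reaction energy of 6.4 kcal/mol in electronic energy between the minima at the two ends of the path at ωB97M-V/def2-TZVP//B3LYP-D3(BJ)/def2-SVP in the gas phase.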